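Look at what sits on and beside the reacting atoms in this step: `CO[C:1](=[CH2:7])[C:3](OC)=[CH2:2].c1coc([C:9](c2ccco2)=[S:4])c1>>CO[C:1]1=[C:3](OC)[CH2:2][S:4][C:9](c2ccco2)(c2ccco2)[CH2:7]1`. You have two molecules. In the diene `[CH2:7]=[C:1](OC)[C:3](=[CH2:2])OC`, the outer carbons C7 and C2 are plain methylene ends, and each is joined to an inner carbon that carries a methoxy group: C7 to C1, C2 to C3. In `[S:4]=[C:9](c1ccco1)c1ccco1`, carbon C9 holds two furan rings and a double bond to sulfur S4. The step drawn here, read from left to right, is a hetero-Diels-Alder reaction of a diene with a thiocarbonyl compound.

Which bonds must change? C7-C9 forms and C2-S4 forms, and a six-membered ring closes through C1, C3, C2, S4, C9 and C7. C1-C3 rises to a double bond, while C7-C1, C3-C2 and C9-S4 each drop to a single bond.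

The saddle point between these two sides and the minima on both sides were optimised at B3LYP-D3(BJ)/def2-SVP, and every other level you meet in this case is a single point on those structures. The level is B3LYP-D3(BJ)/def2-SVP in the gas phase, the energies are given in electronic energy and a barrier is counted from the separated molecules, unless something else is named. Two questions are open. What does a change of level do to the barrier of this one saddle point, and how high does that barrier stand at each level?

Take the shifts in order. Start with the dispersion term: what does it do at this saddle point? At B3LYP-D3(BJ)/def2-SVP, in electronic energy, the D3(BJ) dispersion term lowers the barrier, counted from the separated molecules, by 14.4 kcal/mol. Now take a different functional and basis set. What happens at M06-2X/6-311+G(d,p)? With B3LYP-D3(BJ)/def2-SVP as the reference, M06-2X/6-311+G(d,p)//B3LYP-D3(BJ)/def2-SVP gives a barrier, counted from the separated molecules, that is 4.0 kcal/mol higher, in electronic energy in the gas phase.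

Now for the barriers themselves, in the same order, with the geometry's own level at the head. One set of structures, the saddle point and the minima on both sides as optimised at B3LYP-D3(BJ)/def2-SVP, gives a barrier in electronic energy above the separated molecules in the gas phase of 10.2 kcal/mol at B3LYP-D3(BJ)/def2-SVP, 24.6 kcal/mol at B3LYP/def2-SVP and 14.2 kcal/mol at M06-2X/6-311+G(d,p).

Last, set the product `COC1=C(OC)CC(c2ccco2)(c2ccco2)SC1` against the two reactants. What does each level say of that energy difference? The calculation gives a -19.2 kcal/mol reaction energy between the separate, relaxed molecules of the two sides, in electronic energy at B3LYP-D3(BJ)/def2-SVP in the gas phase. Next comes a -6.7 kcal/mol reaction energy between the separate, relaxed molecules of the two sides, in electronic energy at B3LYP/def2-SVP//B3LYP-D3(BJ)/def2-SVP in the gas phase. Then you have a -23.2 kcal/mol reaction energy between the separate, relaxed molecules of the two sides, in electronic energy at M06-2X/6-311+G(d,p)//B3LYP-D3(BJ)/def2-SVP in the gas phase.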